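The drawn step, `CO[C:9]1=[CH:7][C:8](=O)[C@H:5]1c1ccco1>>CO/[C:9]([CH:7]=[C:8]=O)=[CH:5]/c1ccco1`, demands that one bond break, C8-C5, and that none form. C8 is the carbonyl carbon of the four-membered ring, C5 is the ring carbon that carries the furan ring, and C9 carries the methoxy group. Opening the ring at C8-C5 also rewrites the remaining bonds of the chain as drawn: C7-C9 drops to a single bond, C8-C7 rises to a double bond, and C9-C5 rises to a double bond.

The step drawn here, read from left to right, is an electrocyclic ring opening of a cyclobutenone to a vinylketene.

The saddle point and the minima on both sides were optimised at B3LYP-D3(BJ)/def2-SVP, and every other level named here is a single point on those geometries. What barrier does each level assign to this one saddle point? How far apart do the levels stand on it, and what energy does each place between the closed ring and the open chain? Which level comes closest to the truth is a question this case leaves open.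

The level is B3LYP-D3(BJ)/def2-SVP in the gas phase, the energies are given in electronic energy and a barrier is counted from the minimum at the reactant end of the path, unless something else is named. The reference case is a barrier of 22.6 kcal/mol at B3LYP-D3(BJ)/def2-SVP in the gas phase, in electronic energy, above the minimum at the reactant end of the path. Four single-point levels stand beside it; one has a basis set of its own, and three share another. The level with its own basis set gives a barrier of 27.2 kcal/mol at M06-2X/6-31G(d)//B3LYP-D3(BJ)/def2-SVP in the gas phase, in electronic energy, above the minimum at the reactant end of the path. The three that share a basis set then come one functional after another. The first of them returns a barrier of 24.7 kcal/mol at PBE0-D3(BJ)/def2-TZVP//B3LYP-D3(BJ)/def2-SVP in the gas phase, in electronic energy, above the minimum at the reactant end of the path. The second returns a barrier of 27.0 kcal/mol at ωB97M-V/def2-TZVP//B3LYP-D3(BJ)/def2-SVP in the gas phase, in electronic energy, above the minimum at the reactant end of the path. The third returns a barrier of 27.7 kcal/mol at ωB97X-D/def2-TZVP//B3LYP-D3(BJ)/def2-SVP in the gas phase, in electronic energy, above the minimum at the reactant end of the path.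

Now the two ends of the path, `COC1=CC(=O)[C@H]1c1ccco1` and `CO/C(C=C=O)=C/c1ccco1`. The level of the geometry assigns the step a 0.5 kcal/mol reaction energy at B3LYP-D3(BJ)/def2-SVP in the gas phase, in electronic energy, between the minima at the two ends of the path. The level with its own basis set assigns it a 4.1 kcal/mol reaction energy at M06-2X/6-31G(d)//B3LYP-D3(BJ)/def2-SVP in the gas phase, in electronic energy, between the minima at the two ends of the path. Of the three that share a basis set, the first yields a 5.6 kcal/mol reaction energy at PBE0-D3(BJ)/def2-TZVP//B3LYP-D3(BJ)/def2-SVP in the gas phase, in electronic energy, between the minima at the two ends of the path. The second yields a 5.6 kcal/mol reaction energy at ωB97M-V/def2-TZVP//B3LYP-D3(BJ)/def2-SVP in the gas phase, in electronic energy, between the minima at the two ends of the path. The third yields a 6.2 kcal/mol reaction energy at ωB97X-D/def2-TZVP//B3LYP-D3(BJ)/def2-SVP in the gas phase, in electronic energy, between the minima at the two ends of the path.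

How large is the shift of each barrier against the level of the geometry? The levels are taken in the same order as before. For the level with its own basis set, with B3LYP-D3(BJ)/def2-SVP as the reference, M06-2X/6-31G(d)//B3LYP-D3(BJ)/def2-SVP gives a barrier, counted from the minimum at the reactant end of the path, that is 4.6 kcal/mol higher, in electronic energy in the gas phase. Among the three that share a basis set, with B3LYP-D3(BJ)/def2-SVP as the reference, PBE0-D3(BJ)/def2-TZVP//B3LYP-D3(BJ)/def2-SVP gives a barrier, counted from the minimum at the reactant end of the path, that is 2.1 kcal/mol higher, in electronic energy in the gas phase. Next, with B3LYP-D3(BJ)/def2-SVP as the reference, ωB97M-V/def2-TZVP//B3LYP-D3(BJ)/def2-SVP gives a barrier, counted from the minimum at the reactant end of the path, that is 4.4 kcal/mol higher, in electronic energy in the gas phase. Finally, with B3LYP-D3(BJ)/def2-SVP as the reference, ωB97X-D/def2-TZVP//B3LYP-D3(BJ)/def2-SVP gives a barrier, counted from the minimum at the reactant end of the path, that is 5.1 kcal/mol higher, in electronic energy in the gas phase.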